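`COC(=O)C[C:1]#[N+:4][N-:8]/[CH:3]=[N:5]/C`

Start with the bond to be made, C1-N5, and read it off the reaction as drawn: `COC(=O)C[C:1]#[N+:4][N-:8]/[CH:3]=[N:5]/C>>COC(=O)C[c:1]1[n:5](C)[cH:3][n:8][n:4]1`. As drawn, from left to right, this step is a ring closure of an N-imidoyl nitrile imine to a 4H-1,2,4-triazole.

What is the reactant? It is an open chain. Reading from the left, a methyl ester group sits on a methylene carbon, and that carbon is attached to C1. C1 is joined by a triple bond to N4, which carries the formal positive charge. N4 is bonded to N8, which carries the formal negative charge. N8 is singly bonded to C3, a carbon with one hydrogen, and C3 is joined by a double bond to N5, which bears a methyl group. Which atoms meet? The two ends of that chain, C1 and N5. The new C1-N5 bond closes a five-membered ring of C1, N4, N8, C3 and N5, and nothing has to break outright. In the same step N8-C3 rises to a double bond, C3-N5 drops to a single bond, and C1-N4 is drawn as a double bond in place of the triple bond. What is new in the product? The ring, with both formal charges gone; C1 now bears the methylene carbon of the side chain, N5 its methyl group and C3 its hydrogen.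

Measured from the reactant at its lowest located minimum, the two barriers share one level, B3LYP-D3(BJ)/def2-SVP in the gas phase, which also gave geometries and harmonic frequencies; in this class one molecule passes through the saddle point. The zero-point energy is the vibrational energy left at absolute zero; the saddle point's share less the starting point's is added to the electronic barrier. -0.5 kcal/mol: that is the correction of this step, whose barrier is 5.0 kcal/mol in electronic energy and 4.5 kcal/mol with zero-point energy. Counted over 65 of the class's steps, the correction has a median of -0.5 kcal/mol; the middle four fifths reach from -0.6 kcal/mol to -0.4 kcal/mol; the step told here lies inside that range. Once 0.5 kcal/mol was taken off, the electronic barrier came within the margin, 0.1 kcal/mol, of the barrier with zero-point energy in at least four of five counted steps; estimate a further step likewise. For this step the median correction gives 4.5 kcal/mol, the computed barrier 4.5 kcal/mol: a gap of 0.0 kcal/mol, inside the margin.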